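`CC(C)[C:1]1([C:2](=O)[N:4]=[N+:6]=[N-:3])CC1>>CC(C)[C:1]1([N:4]=[C:2]=O)CC1.[N:6]#[N:3]`

`COC[C:1]1([C:2](=O)[N:4]=[N+:6]=[N-:3])CC1>>COC[C:1]1([N:4]=[C:2]=O)CC1.[N:6]#[N:3]`

Read from left to right, both reactions drawn here are of one class: each is a Curtius rearrangement.

In both the isopropyl member and the methoxymethyl member, the starting molecule is an acyl azide built on a cyclopropane ring. The ring has three carbons, and its two methylene carbons take no part in the bond changes. The remaining ring carbon, C1, is bonded to the carbonyl carbon C2. C2 carries the carbonyl oxygen and is bonded to N4, and the azide chain runs from N4 through N6 to the terminal N3. N6 bears a formal positive charge and N3 a formal negative charge. In both members, C1-N4 forms, C1-C2 breaks and N4-N6 breaks. C2-N4 rises to a double bond, N6-N3 rises to a triple bond, and the carbonyl oxygen stays on C2. The products are dinitrogen, made up of N6 and N3, and an isocyanate that has N4 on the intact ring at C1. The one group that differs is the second substituent on C1. The isopropyl member has an isopropyl group there, joined through its central carbon. The methoxymethyl member has a methoxymethyl group, joined through a methylene carbon that bears the ether oxygen and its methyl group. In each member this group sits directly on an atom that gains one bond and loses another, and its own bonds stay as drawn.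

No structure is optimised anew for either level: the geometries are those of B3LYP-D3(BJ)/def2-SVP; all barriers here are electronic energies in the gas phase; a gap is called only where it is larger than 1.0 kcal/mol; either member's barrier starts from the reactant at its lowest located minimum.

At B3LYP-D3(BJ)/def2-SVP the barrier is 38.7 kcal/mol for the isopropyl member and 41.2 kcal/mol for the methoxymethyl member; the gap is 2.5 kcal/mol, and the lower barrier is the isopropyl member's.

At B3LYP-D3(BJ)/def2-TZVP the calculation gives 33.0 kcal/mol for the isopropyl member and 34.8 kcal/mol for the methoxymethyl member; the gap is 1.8 kcal/mol, and the lower barrier is the isopropyl member's.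

The isopropyl member's barrier moves by -5.7 kcal/mol from B3LYP-D3(BJ)/def2-SVP to B3LYP-D3(BJ)/def2-TZVP, the methoxymethyl member's by -6.4 kcal/mol; the gap, the methoxymethyl member's barrier less the isopropyl member's, goes from +2.5 kcal/mol to +1.8 kcal/mol: a move of 0.7 kcal/mol.

Over 297 counted pairs, made of 203 reactions of this class, the same change of level moves a barrier by 5.7 kcal/mol in the median and a pair's gap by 0.2 kcal/mol, sizes without sign; eight of ten gaps move by 0.6 kcal/mol or less; of the 146 pairs whose gap is called at B3LYP-D3(BJ)/def2-SVP, the order at B3LYP-D3(BJ)/def2-TZVP is the same in 129, the reverse in none and too close to call in 17; the count takes in this pair too.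

If a further pair of this class is in question, what the gap is at B3LYP-D3(BJ)/def2-SVP serves as the estimate at B3LYP-D3(BJ)/def2-TZVP, and eight of ten stay within 0.6 kcal/mol of that; against a gap's 0.2 kcal/mol, a barrier's own median move is 5.7 kcal/mol: twice as much or more; the 0.6 kcal/mol comes from the spread of the gaps' moves and says nothing of the error of either level.

This pair's own move of the gap, 0.7 kcal/mol, lies beyond the 0.6 kcal/mol that covers eight cases of ten; the isopropyl member has the lower barrier at B3LYP-D3(BJ)/def2-SVP and at B3LYP-D3(BJ)/def2-TZVP alike: the order holds.

How often such an estimate holds was counted on some computed cases of the class; for further cases it may hold less often.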